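The reactant `FC(F)(F)c1c[cH:3][cH:11][cH:7][c:2]1[O:8][CH2:4][CH:9]=[CH2:1]` is a benzene ring that carries two groups side by side. On C2 sits the ether oxygen O8, and the ring carbon on the other side of C2 from C7 bears the trifluoromethyl group. O8 is bonded to the methylene carbon C4, then comes C9, and the chain ends in the methylene carbon C1. C7 carries only a hydrogen.

What has to happen to reach `FC(F)(F)C1=C[CH:3]=[CH:11][C@@H:7]([CH2:1][CH:9]=[CH2:4])[C:2]1=[O:8]`? C7-C1 forms and O8-C4 breaks. C2-O8 rises to a double bond, and so does C4-C9, while C9-C1 drops to a single bond. C7 ends with four single bonds, and the allyl chain is now attached through its other end. At the transition state the atoms C1, C9, C4, O8, C2 and C7 make up a six-membered ring, in the boat shape.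

From these structures the forecaster reasoned that the shift is a pericyclic one through a single saddle point, so that the path would run in one stage. It reasoned that both bond changes are coupled through the same array of six atoms, so they should progress together with neither in the lead. The forecaster judged the step to be endothermic, which should push the saddle point toward the product side, but it thought that the bonding kept within the cyclic array would leave it central. For the barrier the forecaster argued that the ring must give up its cyclic delocalisation, that the trifluoromethyl group would add a small amount, and that a boat should cost more than a chair.

Two conventions are needed. For all that comes now, energies are given in electronic energy at B3LYP-D3(BJ)/def2-SVP in the gas phase, unless something else is named, and a barrier is counted from the minimum at the reactant end of the path. Also, by bond order is meant the Wiberg bond order in the IAO basis, by charge the IAO charge.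

Where do the atoms stand near the start of the stretch? The things to look at are the gap between C7 and C1 and the link from O8 to C4. In the calculation, 26% into the stretch of the path in which the bonds change, the electronic energy at B3LYP-D3(BJ)/def2-SVP in the gas phase stands at 27.7 kcal/mol above the minimum at the reactant end of the path; C7-C1 is 2.58 Å long (bond order 0.09), O8-C4 is 1.87 Å long (0.59).

How high is the top? The path passes over a barrier of 35.6 kcal/mol in electronic energy above the minimum at the reactant end of the path at B3LYP-D3(BJ)/def2-SVP in the gas phase. On the same geometries the second method yields a barrier of 43.1 kcal/mol in electronic energy above the minimum at the reactant end of the path at ωB97M-V/def2-TZVP//B3LYP-D3(BJ)/def2-SVP in the gas phase. On the height, the blind forecast of 37.0 kcal/mol for the barrier in electronic energy above the minimum at the reactant end of the path at B3LYP-D3(BJ)/def2-SVP in the gas phase came out 1.4 kcal/mol too high, which counts as a hit.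

Where along the stretch does this top lie? The transition state lies at 57% of the stretch of the path in which the bonds change. The blind forecast that the transition state would be central holds: judged by how far the bond changes have come, the transition state is central.

What does the molecule look like beyond the top? The same two distances are the ones to watch. On the product side, 75% into the stretch of the path in which the bonds change, the electronic energy at B3LYP-D3(BJ)/def2-SVP in the gas phase stands at 33.1 kcal/mol above the minimum at the reactant end of the path; C7-C1 is 2.03 Å long (bond order 0.59), O8-C4 is 2.43 Å long (0.09).

How many stages does the path have? The blind forecast that the path would run in one stage holds: the path runs in one stage.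

What remains is the sequence of the two bonds. O8-C4 reaches half of its change at 35% of the stretch of the path in which the bonds change, and C7-C1 reaches half of its change at 67% of that stretch. The blind forecast that the two bonds would change together along the path does not hold: along the path C7-C1 lags behind O8-C4.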